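I start with the drawing: `c1ccc(C/[CH:4]=[CH:6]/[CH2:8][SiH3:3])cc1>>c1ccc(C[C@@H:4]([SiH3:3])[CH:6]=[CH2:8])cc1`. On the left, the silyl group sits on C8, a methylene carbon. Si3 carries three hydrogens. C8 is bonded to C6, and C6 is double-bonded to C4. C4 carries one hydrogen and a benzyl group, a methylene bridge to a phenyl ring. That ring has six carbons and is drawn alike on both sides. C8 has no carbon substituent besides C6.

On the right, the silyl group sits on C4. C4 keeps its hydrogen and its benzyl group. C6 and C8 now make a terminal vinyl group, with C8 as the methylene end. C4 has four different groups on the right: hydrogen, silyl, benzyl and vinyl. The drawing marks it as a stereocentre. The atoms are the same on both sides, so the two structures are isomers.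

I list the changes. Si3-C4 forms. Si3-C8 breaks. C8-C6 rises to a double bond. C6-C4 drops to a single bond. C6 sits between C4 and C8 and keeps its one hydrogen. So Si3 has to get from one end of this three-carbon chain to the other. The carbon skeleton keeps its order of atoms.

The step drawn here, read from left to right, is a 1,3-silyl shift of an allylsilane.

I fix my terms now. Barriers are counted from the minimum at the reactant end of the path; unless something else is named they are given in electronic energy, in the gas phase, at B3LYP-D3(BJ)/def2-SVP. By bond order is meant the Wiberg bond order in the IAO basis.

I look at Si3 and the two carbons C8 and C4. In the calculation, at 26% of the stretch of the path in which the bonds change the electronic energy at B3LYP-D3(BJ)/def2-SVP in the gas phase is 38.9 kcal/mol above the minimum at the reactant end of the path, with Si3-C4 at 2.54 Å (bond order 0.08), Si3-C8 at 2.07 Å (0.65).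

Where does the transition state lie? The transition state comes at 51% of the stretch of the path in which the bonds change. Judged by how far the bond changes have come at the transition state, 51% on average (under 40% early, over 60% late), the transition state is central; the per cent of the stretch says where it lies on the way, which is another measure. The path has a single stage.

How high is the barrier? The calculation finds a barrier of 50.2 kcal/mol in electronic energy above the minimum at the reactant end of the path at B3LYP-D3(BJ)/def2-SVP in the gas phase. Beside it I place a barrier of 48.0 kcal/mol in electronic energy above the minimum at the reactant end of the path at ωB97M-V/def2-TZVP//B3LYP-D3(BJ)/def2-SVP in the gas phase.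

How do Si3-C4 and Si3-C8 stand at the transition state? At 51% of the stretch of the path in which the bonds change the electronic energy at B3LYP-D3(BJ)/def2-SVP in the gas phase is 50.2 kcal/mol above the minimum at the reactant end of the path, with Si3-C4 at 2.31 Å (bond order 0.27), Si3-C8 at 2.31 Å (0.27).

Past the top, I look at Si3 and C4 again. Next, at 75% of that stretch the energy is 37.7 kcal/mol, with Si3-C4 at 2.07 Å (bond order 0.65), Si3-C8 at 2.54 Å (0.09). At 75% of that stretch the path is not yet at its end: the energy there lies 34.5 kcal/mol above the minimum at the product end of the path. The calculation gives a 3.2 kcal/mol reaction energy in electronic energy between the minima at the two ends of the path at B3LYP-D3(BJ)/def2-SVP in the gas phase.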